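The structures as drawn, `CO/[C:2](=[CH:9]/[CH:4]=[CH:1]\[CH:10]=[CH2:11])[CH2:7]C>>CO[C:2](/[CH:9]=[CH:4]\[CH:1]=[CH:10]/[CH3:11])=[CH:7]/C`, place a methoxy group on C2 and a methyl group on C7, and C7 is the carbon that bears H7. The step drawn here, read from left to right, is a [1,7]-sigmatropic hydrogen shift.

The reactant is an open-chain triene and an enol ether, and the reacting atoms form a chain of seven carbons: C7, C2, C9, C4, C1, C10, C11. C7 is the methylene carbon of an ethyl group attached to C2; besides H7 it bears a second hydrogen and the methyl group. C2 carries the methoxy oxygen, the ethyl group and a double bond to C9. A second double bond joins C4 and C1, and it is drawn cis, with C9 and C10 on the same side. The third double bond joins C10 to C11, a terminal methylene carbon with two hydrogens and no substituent. C9, C4, C1 and C10 each carry one hydrogen and no other group.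

H7 is the one atom that changes its partner: H7-C7 breaks and H7-C11 forms. Along the chain, all six carbon-carbon bonds change order: C7-C2 rises to a double bond, C2-C9 drops to a single bond, C9-C4 rises to a double bond, C4-C1 drops to a single bond, C1-C10 rises to a double bond and C10-C11 drops to a single bond. The methoxy group takes part in none of these changes and stays on C2.

The product is again a triene and an enol ether. What is new in it stands at the two ends of the chain: C11 is a methyl carbon bearing the former H7, and C7 is a vinylic carbon with one hydrogen and its methyl group. The new double bonds C9-C4 and C1-C10 are both drawn cis.

In this class one molecule passes through the saddle point; level, geometries and harmonic frequencies: B3LYP-D3(BJ)/def2-SVP; an ideal gas, 298.15 K, 1 atm; barriers count from the reactant at its lowest located minimum. Added here are the changes in zero-point energy and thermal enthalpy and the entropy term, which is minus the temperature times the change in entropy. A correction of -0.8 kcal/mol leads from 24.8 kcal/mol in electronic energy to 24.0 kcal/mol in free energy. 333 reactions counted for the class: a median correction of -0.6 kcal/mol, four in five between -1.4 kcal/mol and 0.0 kcal/mol; here it lies inside that range. What to try on a further reaction of the class: take off 0.6 kcal/mol, allow a margin of 0.8 kcal/mol; at least four cases in five stayed inside that. Here: 24.2 kcal/mol with the median correction, 24.0 kcal/mol by the calculation: 0.2 kcal/mol apart, inside the margin.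

How often such an estimate holds was counted on some computed cases of the class; for further cases it may hold less often.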